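In `N[NH:1][CH:9]=O.[H]/N=[CH:4]\N>>[H]/N=[C:4](\N)[CH:9]=O.N[NH2:1]`, the reacting nitrogen N1 of formylhydrazine bears one hydrogen and an amino group next to the formyl carbon C9, and C9 itself bears one hydrogen and a doubly bonded oxygen. In formamidine the reacting carbon C4 bears H4, an amino group and a doubly bonded imine nitrogen with a hydrogen of its own. The class of this step gathers steps that start from two molecules, drawn from a public data set and recomputed at one level, in each of which, as here, a carbon-carbon bond forms, a hydrogen-nitrogen bond forms, a carbon-hydrogen bond breaks and a carbon-nitrogen bond breaks. Of a structure only the changing bonds, and which of them have an atom in common, decide on membership; 10 non-hydrogen atoms is the largest member's size. The bond N1-C9 is the amide bond of formylhydrazine, and it breaks; C4-H4 joins the amidine carbon to its hydrogen, and it breaks as well. C9-C4 forms between the formyl carbon and the amidine carbon, and N1-H4 forms between the nitrogen of the broken amide bond and the hydrogen of the broken carbon-hydrogen bond. At the saddle point N1, C9, C4 and H4 make up a ring of four atoms. The new C9-C4 bond gives `[H]/N=[C:4](\N)[CH:9]=O`, in which C4 bears the formyl group where H4 stood; the new N1-H4 bond gives hydrazine, `N[NH2:1]`, with two hydrogens on N1. In this class two molecules meet at the saddle point; its barriers here are measured from the separated molecules, at B3LYP-D3(BJ)/def2-SVP, gas phase, on that level's own geometries and harmonic frequencies. To the electronic barrier is added the change in zero-point energy, the energy that a molecule's vibrations keep even at absolute zero. The electronic barrier of this step, 62.4 kcal/mol, becomes 61.1 kcal/mol with zero-point energy: the correction amounts to -1.3 kcal/mol. -1.6 kcal/mol is the median correction over 130 of the class's steps, and -2.6 kcal/mol to -0.4 kcal/mol holds four in five of them; the step told here lies inside that range. With only the electronic barrier of a further step in hand: take off 1.6 kcal/mol, keep 1.2 kcal/mol as margin; at least four of five counted steps lay inside. Checked on this step itself: 60.8 kcal/mol from the rule, 61.1 kcal/mol from the calculation, a distance of 0.3 kcal/mol, inside the margin.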